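The forecaster reasoned that nothing in this step looks like an ordinary easy pathway. That was its first thought on seeing `N[C:1]1=[N:8]C[C:2](=O)[CH2:3]N1` set beside `N[C@@:1]1([N:8]2C[C:2]2=O)[CH2:3]N1`. What can be read from the drawings alone? The reactant is a six-membered ring that holds C1, N8, C2 and C3, with an amino group on C1 and a carbonyl oxygen on C2. The product has two three-membered rings joined through C1 and N8. To get from one to the other, C3-C2 breaks, C3-C1 forms and C2-N8 forms. The labelled reaction is `N[C:1]1=[N:8]C[C:2](=O)[CH2:3]N1>>N[C@:1]1([N:8]2C[C:2]2=O)N[CH2:3]1`.

The forecaster argued that the reactant enjoys a conjugated amidine unit in a relaxed ring. It reasoned that the product would give up that conjugation once C1 becomes saturated, and that two small rings would make the product a high-energy isomer. The forecaster thought that the amino group on C1 and the carbonyl group on C2 could help somewhat, but it judged that such help would count for little against the cost. From a product expected to lie high above the reactant, the forecaster inferred that the transition state should look like the product. The forecaster expected that both bonds of the migrating carbon would by then stand close to their state in the product. The forecaster concluded that reorganising three bonds in one motion should carry a very large barrier, beyond thermal reach.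

What has to be known before any of this can be weighed? To begin with, the geometry of the saddle point, where the reacting atoms form a ring of four atoms. How close has C3 come to C1? The optimised structure has a C3-C1 distance of 1.87 Å at the transition state, against a C3-C1 distance of 1.48 Å at the product end of the path. The blind forecast of 1.85 Å for C3-C1 at the transition state was 0.02 Å too short, which counts as a hit. How far has C3 moved away from C2? At the start the calculation finds a C3-C2 distance of 1.52 Å at the reactant end of the path, and the saddle point shows a C3-C2 distance of 2.32 Å at the transition state. On this stretched bond, the forecast of 2.15 Å for C3-C2 was 0.17 Å too short. The third bond still needs its number: the closing contact between the carbonyl carbon and the ring nitrogen comes out as a C2-N8 distance of 1.55 Å, with a C2-N8 distance of 1.35 Å at the product end of the path.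

Distances alone do not say how much bonding is present, so a second measure is needed. For what comes next, bond orders are Wiberg bond orders in the IAO basis and charges are IAO charges, at B3LYP-D3(BJ)/def2-SVP. In these terms, C3-C2 stands at 75% of its change in bond order at the transition state, and C3-C1 stands at 43% of its change in bond order. By this measure, C3-C1 stands further from its state in the product than the forecaster expected. For the remaining bond, C2-N8 stands at 63% of its change in bond order. Does the path show separate phases? In the computed path, along the path the bonds change in one stage. Where on the way from reactant to product does the saddle point stand? The answer begins with an average: on average the three forming and breaking bonds stand at 60% of their change in bond order at the transition state. Concerning its position, the blind forecast that the transition state would be late holds: the transition state is late.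

Do the charges shift as C3 migrates? The migrating carbon carries -0.19 e on C3 at the reactant end of the path and -0.35 e on C3 at the transition state. The carbon it leaves has 0.37 e on C2 at the reactant end of the path and 0.44 e on C2 at the transition state.

Only the energies remain, and they need a convention before they mean anything: energies are given in electronic energy at ωB97M-V/def2-TZVP//B3LYP-D3(BJ)/def2-SVP in the gas phase, unless something else is named, and a barrier is counted from the minimum at the reactant end of the path. How high does the product lie? The two ends of the path are separated by a reaction energy of 56.6 kcal/mol in electronic energy between the minima at the two ends of the path at ωB97M-V/def2-TZVP//B3LYP-D3(BJ)/def2-SVP in the gas phase. How high is the saddle point? The climb comes out as a 97.6 kcal/mol barrier in electronic energy above the minimum at the reactant end of the path at ωB97M-V/def2-TZVP//B3LYP-D3(BJ)/def2-SVP in the gas phase. The blind forecast of 75.0 kcal/mol for the barrier in electronic energy above the minimum at the reactant end of the path at ωB97M-V/def2-TZVP//B3LYP-D3(BJ)/def2-SVP in the gas phase was 22.6 kcal/mol too low.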